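`c1(nc2n(c1)nc(cc2C(C)C)-c1ccc(F)cc1)C([N:9]1[CH2:4][C@H:8]([CH3:7])[N:1]([CH2:2][CH2:3]1)[C:6]([C@@H](CC(C)(C)C)O)=[O:5])=O`
Start at the isopropyl end. That group sits on the fused heteroaromatic core, the fluorophenyl ring hangs further round the rim, and from the far side of the core a carbonyl reaches out to N9. N9 is the way into the piperazine ring, which runs N9, C3, C2, N1, C8, C4 and back to N9. N1 carries another carbonyl, C6 with O5, and behind it comes a carbon bearing a hydroxyl and a neopentyl tail. C8 carries the methyl C7. Those ring atoms are the moving part. No bond forms or breaks: this is a piperazine ring moving out of its chair. Everything outside the ring rides along. The chair is the one in which C7 on C8 is axial. A chair with an axial group need not be the lower of the ring's two chairs. The source of the energies and coordinates is a neural network potential, OrbMol v2.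

Before any numbers, the forecaster looked at N1 and N9 and judged both nearly flat, their lone pairs delocalised into the carbonyls, which made the ring somewhat softer than cyclohexane. Most of the cost of leaving the chair, it reasoned, lay in eclipsing about C2-C3 and C8-C4, with some twisting of the amide planes on top. It took the axial C7 as the sign of a well-relaxed start, since an equatorial methyl would have clashed with the acyl group on N1. On the way to a twist-boat, it thought, a pseudo-axial position kept that strain from fully returning, though constrained torsion about N1-C8 pushed the barrier up a little. The side chain and the heteroaryl carbonyl on N9 lay far enough out to adjust freely, and a hydrogen bond from the hydroxyl to O5 was expected to survive and count for little. It pictured a half-chair-like transition state sitting a little under the cyclohexane value, and a twist-boat as a shallow minimum with a small return barrier.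

Now the calculation. The two minima are a chair and a boat-like form. The potential approximates ωB97M-V with def2-TZVPD. The ring's puckering amplitude is 0.54 Å in the chair, 0.53 Å at the saddle and 0.72 Å in the boat-like form. The angle sum at N9 goes from about 360° in the chair to 359° at the saddle and to about 355° in the boat-like form. The tilt about N1-C6, counted from flat, measures about 0° at the saddle point. Counting starts at the starting form, in gas-phase electronic energy. The ring faces a climb of 7.9 kcal/mol to the saddle point. The barrier is that of a single starting conformer. The guess for the barrier, 10.0 kcal/mol, lay 2.1 kcal/mol too high. Counted from the start, the final form is 3.4 kcal/mol higher. That leaves 4.5 kcal/mol for the reverse step. On the end minus the start the forecaster gave 4.5 kcal/mol, which is 1.1 kcal/mol too high. Other ways out of this chair, and the other chair, were not computed.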